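I start from the drawing: `O=[c:3]1[o:6][c:8](-c2cccc(C3CCC3)c2)[n:9][s:4]1>>O=[C:3]=[O:6].c1cc(C2CCC2)cc([C:8]#[N+:9][S-:4])c1`.

As drawn, from left to right, this step is a loss of carbon dioxide from a 1,3,4-oxathiazol-2-one to a nitrile sulfide.

The forecaster thought at once of carbon dioxide as a very stable fragment that should pull the step forward. It reasoned that the other fragment would be a high-energy dipole.

Now I read the drawing myself. The ring has five atoms: S4, C3, O6, C8 and N9. C3 carries the exocyclic oxygen, and C8 carries the aryl group. That aryl ring bears a cyclobutyl group in the meta position. On the product side, C3 stays with O6 and the exocyclic oxygen. C8, N9 and S4 stay joined, with the aryl group still on C8. So C8-O6 breaks and S4-C3 breaks. Two bonds break, and no other atom changes partners. I commit to that bookkeeping.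

Back to the forecaster. It reasoned that the aryl group on C8 should stabilize the new dipole by conjugation. The forecaster judged the meta cyclobutyl group to be electronically innocent. It concluded that the barrier should sit where unsubstituted aryl systems of this kind would sit.

Then the lengths. The forecaster argued that S4-C3 would be long and weak to begin with, and that sulfur would be polarizable. It expected S4-C3 to be stretched further at the saddle point. The forecaster reasoned that C8-O6 would start shorter and stronger, and that it would stretch less.

One question remains, the look of the transition state. The forecaster reasoned that the products would lie not strongly downhill, and that both bonds would be largely broken. It concluded that the transition state would be central.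

Now I turn to the calculation. What follows is electronic energy at ωB97X-D/def2-SVP on geometries from B3LYP-D3(BJ)/def2-SVP in the gas phase wherever nothing else is named, with each barrier counted from the reactant at its lowest located minimum. I want the height of the climb before anything else. The calculation locates a saddle point with a single imaginary frequency of 403i cm-1. For the climb to that point it gives a barrier of 39.9 kcal/mol in electronic energy above the reactant at its lowest located minimum at ωB97X-D/def2-SVP//B3LYP-D3(BJ)/def2-SVP in the gas phase. The blind forecast of 34.0 kcal/mol for the barrier in electronic energy above the reactant at its lowest located minimum at ωB97X-D/def2-SVP//B3LYP-D3(BJ)/def2-SVP in the gas phase was 5.9 kcal/mol too low. For the step as a whole, next comes a reaction energy of 18.7 kcal/mol in electronic energy between the separate, relaxed molecules of the two sides at ωB97X-D/def2-SVP//B3LYP-D3(BJ)/def2-SVP in the gas phase.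

Now the geometry, one bond at a time. I take the carbon-oxygen bond. The intact ring has C8-O6 measuring 1.37 Å at the reactant end of the path. The optimised saddle point has C8-O6 measuring 2.06 Å at the transition state. The forecast of 1.95 Å for C8-O6 was 0.11 Å too short, which counts as a hit.

Now the sulfur-carbon bond. The intact ring has S4-C3 measuring 1.79 Å at the reactant end of the path. Then the saddle point shows S4-C3 measuring 2.18 Å at the transition state. The forecast of 2.35 Å for S4-C3 was 0.17 Å too long. The guess that S4-C3 would stretch further than C8-O6 does not hold: C8-O6 lengthens more.

For a measure of progress I turn to the electrons. Charges are IAO charges and bond orders are Wiberg bond orders in the IAO basis, at B3LYP-D3(BJ)/def2-SVP. On sulfur I set a charge of 0.35 e on S4 at the reactant end of the path beside a charge of 0.11 e on S4 at the transition state. On the ring oxygen I set a charge of -0.30 e on O6 at the reactant end of the path beside a charge of -0.44 e on O6 at the transition state. The computed saddle point carries C8-O6 with a bond order of 0.27 and S4-C3 with a bond order of 0.53. At the transition state, C8-O6 is further along than S4-C3. The path has a synchronicity of 0.80 at the transition state. The path has a single stage.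

How far has each bond come? C8-O6 stands at 74% of its change in bond order at the transition state. S4-C3 stands at 49% of its change in bond order. On average the two breaking bonds stand at 62% of their change in bond order. The blind forecast that the transition state would be central does not hold: the saddle point is late.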